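`C[c:4]1[c:9](N)[n:2]o[c:3]1N`

The two reactions differ in one group: C3 of the isoxazole ring bears an amino group in `C[c:4]1[c:9](N)[n:2]o[c:3]1N` and a hydrogen in `C[c:4]1[cH:3]o[n:2][c:9]1N`. All other atoms of the two rings carry the same groups: a methyl group on C4 and an amino group on C9. The ring of each reactant has five atoms, and C3 and N2 both flank the ring oxygen. In the step, written for the amino member as `C[c:4]1[c:9](N)[n:2]o[c:3]1N>>C[C:4]1=[C:9](N)[N:2]2O[C:3]21N`, C3-N2 forms across the ring, and C3 and N2 form a ring of three atoms with the oxygen at the transition state, while the reacting atoms C3, C4, C9 and N2 form a ring of four. As drawn in the product, C3-C4 drops to a single bond, C9-C4 rises to a double bond, and C9-N2 drops to a single bond. The varied group thus sits directly on an atom that takes up a new bond. What does it do to the height of the barrier? How far has the new bond come at each saddle point, and where does each step end?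

For the energies a convention is needed: unless something else is named, an energy here is an electronic energy at ωB97M-V/def2-TZVP on geometries from B3LYP-D3(BJ)/def2-SVP in the gas phase, and a barrier is counted from the minimum at the reactant end of the path. According to the calculation, from the hydrogen member to the amino member the barrier in electronic energy above the minimum at the reactant end of the path at ωB97M-V/def2-TZVP//B3LYP-D3(BJ)/def2-SVP in the gas phase goes down by 20.8 kcal/mol, from 93.0 kcal/mol to 72.2 kcal/mol.

The group stands on C3. The bond to ask about is C3-N2, and its progress is read from bond orders: the bond orders are of Wiberg's kind, in the IAO basis, at B3LYP-D3(BJ)/def2-SVP. For this bond, the share of its change in bond order that C3-N2 has made at the transition state of the hydrogen member, 37%, is smaller than that at the transition state of the amino member, 45%. As for the place of each saddle point on its path, the transition state of the hydrogen member is early, whereas the transition state of the amino member is central.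

Next comes the end of the step, the bicyclic product `CC1=C(N)N2OC12N` or `CC1=C(N)N2O[C@@H]12`. Between the end points of the two paths, the reaction energy in electronic energy between the minima at the two ends of the path at ωB97M-V/def2-TZVP//B3LYP-D3(BJ)/def2-SVP in the gas phase for the amino member, 63.2 kcal/mol, is lower than that for the hydrogen member, 66.8 kcal/mol.

The barriers can also be taken at the level of the geometries themselves. There the amino member has a barrier of 74.7 kcal/mol in electronic energy above the minimum at the reactant end of the path at B3LYP-D3(BJ)/def2-SVP in the gas phase for the amino member. The hydrogen member shows a barrier of 95.3 kcal/mol in electronic energy above the minimum at the reactant end of the path at B3LYP-D3(BJ)/def2-SVP in the gas phase for the hydrogen member.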